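`C/[C:2](C1OCCO1)=[S+:5]\[O-:7].COC(=O)[CH:8]=[CH2:1]`

C2-C8 and O7-C1 are the two bonds to make, and none has to break outright, going by `C/[C:2](C1OCCO1)=[S+:5]\[O-:7].COC(=O)[CH:8]=[CH2:1]>>COC(=O)[C@@H:8]1[C@@:2](C)(C2OCCO2)[S:5][O:7][CH2:1]1`. The step drawn here, read from left to right, is a 1,3-dipolar cycloaddition of a sulfine (a thiocarbonyl oxide) to an alkene. This sulfine has two forms, and this step starts from the one with the larger group on carbon across from the oxygen; its barrier and reaction energy count from that form alone.

The sulfine `C/[C:2](=[S+:5]\[O-:7])C1OCCO1` has C2 double-bonded to S5, with a formal plus on S5 and a formal minus on O7, which is attached to S5 by a single bond. Besides S5, C2 carries a methyl group and a dioxolane ring, a five-membered ring with two oxygens, attached through the carbon between those oxygens. The alkene `[CH2:1]=[CH:8]C(=O)OC` is methyl acrylate: C8 has one hydrogen and the ester group, and C1 is the methylene end. C2-C8 joins the sulfine carbon to the ester-bearing alkene carbon. O7-C1 joins the sulfine oxygen to the methylene end. C2-S5 drops to a single bond, and C8-C1 drops to a single bond. Both formal charges are gone in the product `COC(=O)[C@H:8]1[CH2:1][O:7][S:5][C@:2]1(C)C1OCCO1`, a five-membered ring running C2, S5, O7, C1, C8. In it, C2 is bonded to S5, C8, the methyl group and the dioxolane ring, and both C2 and C8 are drawn as stereocentres. Note for later: the transition state is exo, with methoxycarbonyl as the reference group, and s-trans at the carbonyl group on C8; at that saddle point the reacting atoms form a ring of five atoms.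

Barriers are heights above the separated molecules; the level is B3LYP-D3(BJ)/def2-SVP throughout, and the kind of energy is electronic; nothing was optimised in a solvent model: the gas-phase geometries are kept, and the energy in such a model is computed on them as they are. For this step a barrier of 8.8 kcal/mol in the gas phase stands beside one of 10.4 kcal/mol in a conductor-like polarizable continuum model of toluene: a change of +1.6 kcal/mol. In the class as counted, 492 steps, the same change of medium shifts the barrier by +1.3 kcal/mol in the median, and by +0.7 kcal/mol to +1.9 kcal/mol in eight of ten; this step is one of the counted; it lies within that span. For a further step that belongs to this class, to get the barrier in the conductor-like model of toluene, add 1.3 kcal/mol to the one in the gas phase, the margin being 0.6 kcal/mol, the farthest that the span runs from its median; the margin speaks of the shift alone and leaves open whether the continuum model is right. On the present step 8.8 kcal/mol plus 1.3 kcal/mol comes out at 10.1 kcal/mol; computed in the conductor-like model of toluene, the barrier is 10.4 kcal/mol; the gap, 0.3 kcal/mol, lies inside the margin; the barrier in the gas phase, left as it is, lies 1.6 kcal/mol from the value computed in the conductor-like model of toluene. The def2-SVP basis is too small for the bonds of oxidised sulfur. On the same geometries the more reliable ωB97M-V/def2-TZVP gives this step a gas-phase barrier of 20.7 kcal/mol.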